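Question: for the rearrangement `[H]/N=[CH:5]\[C:8](C)(O)[C:2](N)=[C:4]=C>>[H]/N=[CH:5]\[C:4](=C)/[C:2](N)=[C:8](\C)O`, follow the changing bonds along the computed path and say where the transition state lies, how high it is, and in which order the bonds change.

The reacting atoms C5, C8, C2 and C4 form a ring of four atoms at the transition state. Three sides of this ring are already bonds in the reactant `[H]/N=[CH:5]\[C:8](C)(O)[C:2](N)=[C:4]=C`. C5 is the carbon of the imine group, and it is attached to C8. C8 is a carbon with four single bonds that also carries a methyl group and a hydroxyl group. C8 is attached to C2, which bears the amino group. C2 is joined by a double bond to C4, the central carbon of the allene unit, and C4 is in turn doubly bonded to a terminal methylene group. The fourth side of the ring, from C4 to C5, is open in the reactant.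

In the product `[H]/N=[CH:5]\[C:4](=C)/[C:2](N)=[C:8](\C)O` the imine carbon has moved. C4-C5 forms, and C8-C5 breaks. C2-C8 rises to a double bond, and C2-C4 drops to a single bond. C4 keeps its double bond to the methylene group, and C8 keeps its methyl and hydroxyl groups, now as a carbon of an enol unit. The imine group as a whole has thus passed from one neighbour of C2 to the other.

The drawn structures leave three things open. Where on the path does the energy reach its top? How high is that top? Do the making of the new bond and the loss of the old one go together, or one after the other?

Two conventions are needed for the answer. For the energies, unless something else is named, an energy here is an electronic energy at B3LYP-D3(BJ)/def2-SVP in the gas phase, and a barrier is counted from the minimum at the reactant end of the path. For the bonds, the bond orders are of Wiberg's kind, in the IAO basis.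

The place to look is the imine carbon C5, which stands between its old partner C8 and its new partner C4. In the calculation, at 27% of the stretch of the path in which the bonds change the electronic energy at B3LYP-D3(BJ)/def2-SVP in the gas phase is 50.2 kcal/mol above the minimum at the reactant end of the path, with C4-C5 at 1.81 Å (bond order 0.59), C8-C5 at 1.64 Å (0.76). This point is the top of the path: the transition state comes at 27% of the stretch of the path in which the bonds change. The climb to it is a barrier in electronic energy above the minimum at the reactant end of the path at B3LYP-D3(BJ)/def2-SVP in the gas phase that comes to 50.2 kcal/mol. A single-point energy on the same geometries yields a barrier in electronic energy above the minimum at the reactant end of the path at ωB97M-V/def2-TZVP//B3LYP-D3(BJ)/def2-SVP in the gas phase that comes to 51.7 kcal/mol.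

Beyond the top, the thing to watch is the distance from C5 to its old partner, and beside it the length of the new bond to C4. On the way to the product, at 75% of the stretch of the path in which the bonds change the electronic energy at B3LYP-D3(BJ)/def2-SVP in the gas phase is 20.4 kcal/mol above the minimum at the reactant end of the path, with C4-C5 at 1.52 Å (bond order 0.97), C8-C5 at 2.40 Å (0.10).

There remains the question of sequence, which the bond orders followed over the whole path settle: along the path C8-C5 lags behind C4-C5.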